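`O=[C:8]=[CH:2]F.CCC[CH:3]=[O:4]>>CCC[C@H:3]1[C@H:2](F)[C:8](=O)[O:4]1`

`O=[C:8]=[CH:2]Br.CCC[CH:3]=[O:4]>>CCC[C@@H:3]1[C@@H:2](Br)[C:8](=O)[O:4]1`

As drawn, from left to right, either reaction is a [2+2] cycloaddition of a ketene with a carbonyl compound to a beta-lactone.

One atom separates the two structures: the fluoro member has fluorine on C2 of the ketene, and the bromo member has bromine there. Same butanal partner, same bonds. Besides the halogen, C2 carries one hydrogen and is double-bonded to C8, the central ketene carbon, which also has a double bond to its own oxygen. In butanal, the aldehyde carbon C3 is double-bonded to O4 and carries a propyl chain. Two bonds form: C2-C3 and C8-O4. As drawn, no bond breaks; C2-C8 drops to a single bond, and C3-O4 drops to a single bond. The halogen stands directly on a reacting atom: C2 gains the new bond to C3. Each product is a beta-lactone, a four-membered ring. Its ring atoms are C3, C2, C8 and O4, with the carbonyl oxygen on C8, the propyl chain on C3 and the halogen on C2.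

The geometries come from B3LYP-D3(BJ)/def2-SVP for both levels; no lower barrier is named where the two lie within 1.0 kcal/mol; electronic energy and the gas phase hold for every barrier here; a barrier means, for both members, the height above the separated molecules.

The barriers at B3LYP/def2-SVP are 12.5 kcal/mol for the fluoro member and 19.2 kcal/mol for the bromo member; the gap is 6.7 kcal/mol, and the lower barrier is the fluoro member's.

The fluoro member's barrier stands at 8.3 kcal/mol and the bromo member's at 14.5 kcal/mol at B3LYP-D3(BJ)/def2-SVP: the fluoro member has the lower one, by 6.2 kcal/mol.

Going from B3LYP/def2-SVP to B3LYP-D3(BJ)/def2-SVP, the barrier of the fluoro member moves by -4.2 kcal/mol, that of the bromo member by -4.7 kcal/mol: the gap (the bromo member's barrier less the fluoro member's) goes from +6.7 kcal/mol to +6.2 kcal/mol and so moves by 0.5 kcal/mol.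

Among 461 counted pairs that 357 reactions of the class form, a gap moves by 0.7 kcal/mol in the median where a barrier moves by 5.6 kcal/mol (sizes alone), and by 1.4 kcal/mol or less in eight pairs of ten; counted over the 356 pairs whose gap is called at B3LYP/def2-SVP: the same order at B3LYP-D3(BJ)/def2-SVP in 318, the other order in 1, too close to call in 37; the count holds this pair too.

Where a further pair of the class comes in, the estimate of the gap at B3LYP-D3(BJ)/def2-SVP is the gap at B3LYP/def2-SVP, to within 1.4 kcal/mol in eight cases of ten; a single barrier is another matter: its median move, 5.6 kcal/mol, is at least twice the gap's, 0.7 kcal/mol; the 1.4 kcal/mol comes from the spread of the gaps' moves and holds nothing of the error of either level.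

Worked on this pair: a move of 0.5 kcal/mol, within the 1.4 kcal/mol that eight of ten keep; the order of the two holds, with the fluoro member the lower at B3LYP/def2-SVP as at B3LYP-D3(BJ)/def2-SVP.

How often such an estimate holds was counted on some computed cases of the class; for further cases it may hold less often.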